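Let us put both reactions on the board and read the groups off them. The ethyl member is `C/[CH:9]=[CH:6]/[CH:1]=[CH2:3].CC/[CH:7]=[N:4]/C>>CC[C@@H:7]1[C@@H:9](C)[CH:6]=[CH:1][CH2:3][N:4]1C`, and the 1,3-dioxolan-2-yl member is `C/[CH:9]=[CH:6]/[CH:1]=[CH2:3].C/[N:4]=[CH:7]/C1OCCO1>>C[C@H:9]1[CH:6]=[CH:1][CH2:3][N:4](C)[C@@H:7]1C1OCCO1`. In both we have the same diene, `C/[CH:9]=[CH:6]/[CH:1]=[CH2:3]`, with a methyl group on its terminus C9 and a methylene end at C3. The imine partner carries a methyl group on N4 in both members, and that nitrogen is where C3-N4 forms. C9-C7 forms at the carbon end of the imine. Two bonds form, and a ring of six atoms closes. The one thing we change is the group on C7: ethyl in `CC/C=N/C`, 1,3-dioxolan-2-yl in `C/N=C/C1OCCO1`. That group sits directly on an atom that gains a bond.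

From the structures the forecaster reasoned that the diene would donate into the imine. It reasoned that the barrier would drop if C7 were made more electron poor. An ethyl group was expected to make C7 less attractive to the diene terminus. The two oxygens of the 1,3-dioxolan-2-yl group were expected to draw density away from C7 and to lower the accepting orbital of the imine. The forecaster concluded that the 1,3-dioxolan-2-yl member would have the lower barrier. It reasoned that the effect would be inductive, and it guessed a size for the gap on those terms.

We now turn to the calculation, where energies are given in electronic energy at ωB97M-V/def2-TZVP//B3LYP-D3(BJ)/def2-SVP in the gas phase and a barrier is counted from the separated molecules, unless something else is named. On the order of the two barriers, the blind forecast that the 1,3-dioxolan-2-yl member would have the lower barrier holds: the barrier in electronic energy above the separated molecules at ωB97M-V/def2-TZVP//B3LYP-D3(BJ)/def2-SVP in the gas phase for the ethyl member, 25.7 kcal/mol, is higher than that for the 1,3-dioxolan-2-yl member, 22.3 kcal/mol. The blind forecast of 2.5 kcal/mol for the gap by which the 1,3-dioxolan-2-yl member would lie below the other, both barriers taken in electronic energy above the separated molecules at ωB97M-V/def2-TZVP//B3LYP-D3(BJ)/def2-SVP in the gas phase, came out 0.9 kcal/mol too small, which counts as a hit. In the calculation, the barrier in electronic energy above the separated molecules at ωB97M-V/def2-TZVP//B3LYP-D3(BJ)/def2-SVP in the gas phase of the ethyl member lies 3.4 kcal/mol above that of the 1,3-dioxolan-2-yl member.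

Now we go to the transition state of each member. Each is exo, and the reacting atoms form a ring of six atoms there. For what comes next, bond orders are Wiberg bond orders in the IAO basis and charges are IAO charges, at B3LYP-D3(BJ)/def2-SVP. We begin with C7, the atom that carries the group we changed. The charge on C7 at the transition state of the 1,3-dioxolan-2-yl member, -0.04 e, is more negative than that at the transition state of the ethyl member, 0.00 e. At N4, the nitrogen bound to C7, the 1,3-dioxolan-2-yl member shows N4 with a charge of -0.25 e at the transition state of the 1,3-dioxolan-2-yl member, and the ethyl member shows N4 with a charge of -0.23 e at the transition state of the ethyl member. Then we walk over to the diene carbons and ask how far the two forming bonds have come. The two members are about the same in the mean share of their change in bond order that the two forming bonds have made, the charge on C9 and the charge on C3, all at the transition state. How evenly do C9-C7 and C3-N4 change? The synchronicity at the transition state of the 1,3-dioxolan-2-yl member, 0.88, is larger than that at the transition state of the ethyl member, 0.79. And where on the path do the two transition states stand? The transition state is early in both members.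

On the way to the product, C6-C1 rises to a double bond, and C9-C6, C1-C3 and C7-N4 each drop to a single bond. The products are `CC[C@@H]1[C@@H](C)C=CCN1C` for the ethyl member and `C[C@H]1C=CCN(C)[C@@H]1C1OCCO1` for the 1,3-dioxolan-2-yl member. Where the step ends, the reaction energy in electronic energy between the separate, relaxed molecules of the two sides at ωB97M-V/def2-TZVP//B3LYP-D3(BJ)/def2-SVP in the gas phase for the 1,3-dioxolan-2-yl member, -34.3 kcal/mol, is lower than that for the ethyl member, -30.3 kcal/mol. Finally, the barrier in electronic energy above the separated molecules at B3LYP-D3(BJ)/def2-SVP in the gas phase for the ethyl member, 20.0 kcal/mol, is higher than that for the 1,3-dioxolan-2-yl member, 14.3 kcal/mol.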